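Here is the structure: `C1([CH:5]=[C:7]([C:6]([N:2]([CH3:3])[CH3:1])=[O:4])c2c(ccc(c2)[N+](=O)[O-])O1)(C)C`. Start at the nitro group on the benzene ring and walk across that ring to the fused ring, which holds an oxygen and a carbon bearing two methyl groups. Continue along that ring to C5, then cross its alkene to C7. From C7 step out to C6, a carbonyl carbon carrying O4, and on to N2, which holds the methyls C1 and C3. The moving part is C6-N2. What happens here?

What happens here is a turn around the carbon-nitrogen bond in a tertiary amide.

Where do the numbers come from?

The source of both geometries and energies is OrbMol v2, which is a neural network potential.

Before you see them, follow a forecast made from the drawing alone.

The forecaster began with the nitrogen lone pair, which feeds the carbonyl and gives C6-N2 partial double-bond character, and took the barrier as the cost of breaking that overlap when the dimethylamino group turned. With two methyls on N2, the forecaster judged both ends equal in energy, the profile symmetric, and the saddle point a turned form with N2 pyramidalised. C7 looked hemmed in by an aromatic hydrogen on one side and C5 on the other, so the amide was taken to sit well twisted from the ring alkene, leaving the carbonyl a good acceptor with little competition. The nitro-bearing ring was thought to pull electrons a little and add to the demand on N2. Against this, relief of strain between C3 and the ring on rotation, and the absence of any surroundings to stabilise the polar starting form, were both counted as trimming the barrier. The forecaster settled on a value like that of a simple dimethyl amide, with C6-N2 stretching toward a single bond at the saddle point.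

Now the calculation.

The potential approximates ωB97M-V/def2-TZVPD.

What do the methyls do on the way?

C1 and C3 trade places: C1 is on the side of O4 at the start, C3 at the end. The torsion angle O4-C6-N2-C1 is about 0° at the start, 59° at the saddle and about 165° at the end. The torsion O4-C6-N2-C3 is about -165° at the start, -64° at the saddle and about 0° at the end. At the transition state C1 and C3 straddle the carbonyl plane and lean toward O4.

And the axis itself?

C6-N2 is 1.36 Å at the start, 1.44 Å in the transition structure and 1.36 Å at the end. For the axis at the transition state the guess, 1.44 Å, equals what was computed. At the transition state the angle sum at N2 comes to about 330°; it is 359° at the start and 359° at the end.

What of the other bonds at C6?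

C6-O4 is 1.22 Å at the start, 1.21 Å at the transition state and 1.22 Å at the end. C6-C7 is 1.51 Å at the start, 1.50 Å in the transition state and 1.51 Å at the end.

Does anything else move?

A turn about C6-C7 comes with the motion. At the saddle point the tilt about C6-C7, counted from flat, comes to about 15°; it is about 65° at the start and about 55° at the end.

How tall is the climb?

Barriers count from the starting minimum, as gas-phase electronic energy.

The calculation gives a 15.6 kcal/mol barrier.

A single initial conformer lies behind the barrier.

For the barrier the forecast was 15.5 kcal/mol, 0.1 kcal/mol too low.

Only one of the two ways over the top was followed.

And the two ends?

End minus start comes to -0.9 kcal/mol, and the two count as level. C1 and C3 are alike in the drawing, so any gap between the ends comes from the shape of the rest.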